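Exam question: in the step `COC[C:9](=[O:8])[SiH3:3]>>COC[C:9][O:8][SiH3:3]`, which bonds between the labelled atoms are new on the product side, which are gone, and what is each molecule? Si3-O8 has to be made and Si3-C9 has to be broken. The step drawn here, read from left to right, is a 1,2-shift of silicon from carbon to oxygen in an acylsilane. The reactant `COC[C:9](=[O:8])[SiH3:3]` is a neutral acylsilane: C9 is a carbonyl carbon, double-bonded to O8, and it carries the silyl group through Si3-C9 as well as a methoxymethyl chain. Si3 bears three hydrogens in this molecule. The product `COC[C:9][O:8][SiH3:3]` is a neutral siloxycarbene, in which the silyl group stands on O8 through the new Si3-O8 bond. C9-O8 drops to a single bond. C9 has two bonds in the product, one to O8 and one to the methylene carbon of the chain, and it carries no hydrogen and no formal charge. A reaction energy here is the product side's energy less the reactant side's, taken between the reactant and the product, each at its lowest located minimum; the class is one in which one molecule becomes another; energies, geometries and harmonic frequencies alike come from B3LYP-D3(BJ)/def2-SVP, gas phase; 298.15 K, every species an ideal gas at 1 atm. The electronic reaction energy of this step, 35.6 kcal/mol, becomes 35.9 kcal/mol in free energy: the correction amounts to +0.3 kcal/mol. By itself the entropy term is +0.7 kcal/mol: no molecule is gained or lost, so little free motion is traded for vibration or back; beside the entropy term stands -0.4 kcal/mol of zero-point energy and thermal enthalpy. Across all classes, over 14,077 computed steps in which one molecule becomes another (none larger than 26 non-hydrogen atoms), the middle one of the corrections is 0.0 kcal/mol; four in five stay between -1.7 kcal/mol and +2.8 kcal/mol; where no class is known, nothing is added to the electronic reaction energy; keep a margin of 2.8 kcal/mol. Set apart as this class, 105 counted steps show a median correction of -0.8 kcal/mol, with -1.5 kcal/mol to -0.1 kcal/mol for four in five; this step's own correction lies over that range. On a further step of the class the estimate of the reaction energy in free energy is its electronic reaction energy less 0.8 kcal/mol, give or take 0.7 kcal/mol, that range's farthest reach from its median; a margin here is on the correction alone, not on the reaction energy's own accuracy. This step by the coarser rule: 35.6 kcal/mol unchanged, against 35.9 kcal/mol from the calculation, a gap of 0.3 kcal/mol, inside that rule's margin of 2.8 kcal/mol. The class's rule yields 35.6 kcal/mol less 0.8 kcal/mol, that is 34.8 kcal/mol, and leaves 1.1 kcal/mol to the computed 35.9 kcal/mol: outside the class's margin of 0.7 kcal/mol; on this step the rule by the count of molecules is the closer of the two.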